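I take the drawing as it stands: `CC(C)(C)c1ccc[c:7]2c1[c:9]([C:1](=[O:10])[O-:4])[n:3][o:6]2>>CC(C)(C)c1ccc[c:7]([O-:6])c1[C:9]#[N:3].[C:1](=[O:10])=[O:4]`. A carboxylate sits on C9, with C1 as its carbon. The negative charge stands on O4. C9 is bonded to N3, N3 to O6, and O6 to C7. The drawn reactant has a five-membered ring fused to a benzene ring. A tert-butyl group sits on that benzene ring, on the carbon next to the fusion carbon that holds C9. On the right, the negative charge stands on O6, and C9 and N3 belong to a cyano group. Two bonds break: C1-C9 and N3-O6. O4-C1 rises to a double bond in carbon dioxide. As drawn, from left to right, this step is a Kemp decarboxylation, in which a 1,2-benzisoxazole-3-carboxylate loses carbon dioxide in one step as the N-O bond breaks.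

How high is the saddle point between these two ends? And which number do I call the barrier? I fix the convention before I name anything. Unless something else is named, an energy here is an electronic energy at ωB97M-V/def2-TZVP on geometries from B3LYP-D3(BJ)/ma-def2-SVP (with p functions on hydrogen) in a conductor-like polarizable continuum model of acetonitrile, and a barrier is counted from the reactant at its lowest located minimum; the geometries were optimised in that medium too.

I begin with the bare energy. The calculation gives a 28.9 kcal/mol barrier in electronic energy above the reactant at its lowest located minimum at ωB97M-V/def2-TZVP//B3LYP-D3(BJ)/ma-def2-SVP (with p functions on hydrogen) in a conductor-like polarizable continuum model of acetonitrile. Where does zero-point energy place it? Here I have a 26.1 kcal/mol barrier in electronic energy with zero-point energy above the reactant at its lowest located minimum at ωB97M-V/def2-TZVP//B3LYP-D3(BJ)/ma-def2-SVP (with p functions on hydrogen) in a conductor-like polarizable continuum model of acetonitrile. I move on to the next kind. The enthalpy of activation is the heat taken up at constant pressure in going from the reactant to the transition state. For this step I write down a 26.6 kcal/mol barrier in enthalpy above the reactant at its lowest located minimum at ωB97M-V/def2-TZVP//B3LYP-D3(BJ)/ma-def2-SVP (with p functions on hydrogen) in a conductor-like polarizable continuum model of acetonitrile. Now free energy, with every mode harmonic. That kind comes to a 25.1 kcal/mol barrier in free energy (harmonic, 1 atm) above the reactant at its lowest located minimum at ωB97M-V/def2-TZVP//B3LYP-D3(BJ)/ma-def2-SVP (with p functions on hydrogen) in a conductor-like polarizable continuum model of acetonitrile. I also want the correction on its own. Going from electronic energy to free energy (harmonic, 1 atm) at B3LYP-D3(BJ)/ma-def2-SVP (with p functions on hydrogen) in a conductor-like polarizable continuum model of acetonitrile lowers the barrier, counted from the reactant at its lowest located minimum, by 3.8 kcal/mol. What does the treatment of low modes do? With it, I reach a 25.4 kcal/mol barrier in free energy (low modes after Grimme, 1 atm) above the reactant at its lowest located minimum at ωB97M-V/def2-TZVP//B3LYP-D3(BJ)/ma-def2-SVP (with p functions on hydrogen) in a conductor-like polarizable continuum model of acetonitrile. What does the standard state do? I take each treatment again. The harmonic one stands at a 25.1 kcal/mol barrier in free energy (harmonic, 1 M) above the reactant at its lowest located minimum at ωB97M-V/def2-TZVP//B3LYP-D3(BJ)/ma-def2-SVP (with p functions on hydrogen) in a conductor-like polarizable continuum model of acetonitrile. The one for low modes stands at a 25.4 kcal/mol barrier in free energy (low modes after Grimme, 1 M) above the reactant at its lowest located minimum at ωB97M-V/def2-TZVP//B3LYP-D3(BJ)/ma-def2-SVP (with p functions on hydrogen) in a conductor-like polarizable continuum model of acetonitrile.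

Now the starting point of the count. One molecule goes in, so I have no pair of partners and no complex of two to count from. I do have the minimum at the reactant end of the path as a starting point of its own. From there I note a 28.9 kcal/mol barrier in electronic energy above the minimum at the reactant end of the path at ωB97M-V/def2-TZVP//B3LYP-D3(BJ)/ma-def2-SVP (with p functions on hydrogen) in a conductor-like polarizable continuum model of acetonitrile.

Last, I turn to where the step leads: the cyano phenoxide and carbon dioxide. I find a -26.0 kcal/mol reaction energy in electronic energy between the minima at the two ends of the path at ωB97M-V/def2-TZVP//B3LYP-D3(BJ)/ma-def2-SVP (with p functions on hydrogen) in a conductor-like polarizable continuum model of acetonitrile. I also find a -24.3 kcal/mol reaction energy in electronic energy between the minima at the two ends of the path at B3LYP-D3(BJ)/ma-def2-SVP (with p functions on hydrogen) in a conductor-like polarizable continuum model of acetonitrile.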